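Which bonds have to be made and which broken in this reaction, `Fc1cc(F)cc([C:5]#[N+:3][CH2-:1])c1.Fc1cc(F)cc([C:4]#[N:6])c1>>Fc1cc(F)cc([C:5]2=[N:3][CH2:1][N:6]=[C:4]2c2cc(F)cc(F)c2)c1`? The step drawn here, read from left to right, is a 1,3-dipolar cycloaddition of a nitrile ylide to a cyano group. Two bonds form, C5-C4 and C1-N6, and none breaks. What is the left-hand molecule? It is the ylide `[CH2-:1][N+:3]#[C:5]c1cc(F)cc(F)c1`, whose three-atom chain runs C5, N3, C1, with the formal positive charge on N3 and the formal negative charge on C1. And its partner? That is the nitrile `[N:6]#[C:4]c1cc(F)cc(F)c1`, whose cyano group is C4 and N6, drawn with a triple bond. Each of these two molecules has one phenyl ring, with a fluorine on both meta positions; in the ylide that ring stands on C5, in the nitrile on C4. What sits at the atoms that react? C1 is a methylene end with two hydrogens. N6 is the terminal atom of the cyano group, bonded to C4 alone. The new C5-C4 bond joins two carbons that each bear such a ring, and the new C1-N6 bond joins the methylene end to that terminal nitrogen. Now the right-hand side: what comes out? The product `Fc1cc(F)cc([C:5]2=[N:3][CH2:1][N:6]=[C:4]2c2cc(F)cc(F)c2)c1` is a neutral molecule with a ring of five atoms, in the order C5, N3, C1, N6, C4. C4-N6 is a double bond there, as is C5-N3, which was drawn triple in the ylide, and C1 is the one ring atom that has no double bond. A solvent model enters by single points alone, on the geometries optimised in the gas phase; every barrier is taken from the separated molecules; all barriers rest on electronic energies from B3LYP-D3(BJ)/def2-SVP. This step's barrier stands at 2.9 kcal/mol in the gas phase and at 4.6 kcal/mol in a conductor-like polarizable continuum model of acetonitrile, and the shift is +1.7 kcal/mol. Across the 34 steps counted in this class, the median of the shifts is +2.0 kcal/mol, and +0.4 kcal/mol to +3.8 kcal/mol is the span of eight in ten; this step is not one of the counted; it lies within that span. Turning to a further step of this class, the class's rule gives that step's barrier in the conductor-like model of acetonitrile as the one in the gas phase plus 2.0 kcal/mol, in most cases within 1.8 kcal/mol, the span's greatest distance from the median; the margin is as wide as the shift scatters in the class and says nothing of a model's accuracy; at 1.8 kcal/mol the margin is over half of the median's 2.0 kcal/mol: the rule says which way the barrier shifts rather than how far. Worked through for this step, 2.9 kcal/mol plus 2.0 kcal/mol equals 4.9 kcal/mol; the calculation in the conductor-like model of acetonitrile gives 4.6 kcal/mol; the two lie 0.3 kcal/mol apart, inside the margin; without the 2.0 kcal/mol of the rule the gap is 1.7 kcal/mol.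

How often such an estimate holds was counted on some computed cases of the class; for further cases it may hold less often.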